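Begin with what the forecaster could see, and what it could not. It had this reaction in front of it, with labels on the reacting atoms: `Clc1ccc([C@H]2[C@@H](Oc3c2cc(C(C)C)cc3)[C:1](=O)[O-:7])cc1.C[CH2:6][Br:5]>>CC(C)c1cc2c(O[C@@H]([C:1](=O)[O:7][CH2:6]C)[C@@H]2c2ccc(Cl)cc2)cc1.[Br-:5]`. It also had the list of bonds that change. It had no computed number of any kind, so put yourself in the same seat.

Look at the left side. The substrate is an anion: O7 carries the negative charge, in a carboxylate group whose carbon is C1. That group stands on a five-membered ring that contains an oxygen. In the bromoethane, C6 is a methylene carbon bonded to a methyl group and to Br5. On the right side, O7 is bonded to C6 and bromide stands alone. So O7-C6 forms and C6-Br5 breaks.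

The drawing shows a substitution of halide by a carboxylate.

What would you make of that with nothing but the drawing? The forecaster reasoned that a carboxylate would be a fairly weak nucleophile, because its charge would be spread over two oxygens. It thought that the ring oxygen on the adjacent carbon would weaken the carboxylate further. The forecaster expected the methyl group on C6 to raise the barrier. Bromide should be a good leaving group. From these points the forecaster inferred a value for the barrier. The forecaster reasoned that C6-Br5 would be stretched at the transition state. It expected O7-C6 to be long there. It reasoned that a weak nucleophile would need to come fairly close to C6 for the bromide to leave.

Now open the calculation. OrbMol v2 (a neural network potential) gave both energies and geometries. Throughout, the measure is gas-phase electronic energy, from the complex of the two partners, where nothing else is named.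

What is the barrier, then? The calculation finds a 16.3 kcal/mol barrier. The blind guess of 16.0 kcal/mol for the barrier lay 0.3 kcal/mol too low. The path was traced from one initial conformer.

Turn next to the shape of the saddle point. Around C6, the computed structure has an angle O7-C6-Br5 of 163° at the transition state. How far have the bonds changed there? Here charges and Wiberg bond orders were taken from GFN2-xTB. The transition state carries a bond order of 0.30 for O7-C6 in the transition state and a bond order of 0.53 for C6-Br5. Inside the carboxylate group, the same structure has a bond order of 1.44 for C1-O7.

What about the lengths? Take the bond that breaks. The reactant has C6-Br5 measuring 1.98 Å at the reactant end, and the saddle point has C6-Br5 measuring 2.48 Å at the saddle point. The guess of 2.35 Å for C6-Br5 was 0.13 Å too short.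

Now the bond that forms. The product has O7-C6 at 1.47 Å in the path's last minimum, and the computed saddle point shows O7-C6 measuring 2.05 Å at the transition state. The forecast of 2.05 Å for O7-C6 proved right to the printed digit. The potential approximates ωB97M-V/def2-TZVPD.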